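`c1c(ccc2c1c(CC[CH2:8][C:6](=O)[N:2]1[CH2:3][CH2:7][O:4][CH2:1][CH2:5]1)c(C)[nH]2)OC`

We start with what hangs on the ring: N2 carries the carbonyl carbon C6, C6 carries its oxygen and C8, and C8 opens a methylene chain that runs out to an indole bearing a methyl group and a methoxy group. Here is the whole molecule: `c1c(ccc2c1c(CC[CH2:8][C:6](=O)[N:2]1[CH2:3][CH2:7][O:4][CH2:1][CH2:5]1)c(C)[nH]2)OC`. The ring itself is a morpholine, with N2 facing O4 across it, C3-C7 along a side and C5-C1 along the other, and all of its carbons are methylene groups. No bond forms or breaks: this is a morpholine ring moving out of its chair. The indole and the chain stay outside the moving part, and we watch only the ring atoms and the amide at N2. The origin of both geometries and energies is OrbMol v2 (a neural network potential). The drawing leaves us with questions. Where does the ring go from its chair? How far does its pucker change along the way? Does N2 keep the sum of its angles as its neighbours C3 and C5 move? Does the amide unit bend about C6-N2 at the top? What does the trip cost in energy? We take the shape at each point in turn. A chair lies at the start and a boat-like form at the end. At the top of the barrier the total pucker of the ring comes to 0.59 Å; it is 0.55 Å in the chair and 0.72 Å in the boat-like form. In the chair the total of the bond angles around N2 is about 360°, at the top of the barrier 360°, in the boat-like form about 360°. The departure from flat about C6-N2 measures about 5° at the top of the barrier. The potential imitates ωB97M-V/def2-TZVPD. Now we turn to the energies. Counting starts at the starting minimum, in gas-phase electronic energy. The ring crosses a 5.1 kcal/mol barrier. The path began from a single initial conformer. The step ends 3.2 kcal/mol above its start. The boat-like form then faces a return barrier of 1.9 kcal/mol. The step ends short of the opposite chair, which was left out.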